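`CCS/[CH:2]=[CH:9]/[CH:7]=[CH2:6].N#C/[CH:1]=[CH:3]/C#N`

Student: If a paper quotes one barrier for this cycloaddition, how high is that barrier at other levels of theory?

Tutor: Look at the ring of atoms in which the bonds change. At the saddle point the reacting atoms form a ring of six: C6, C7, C9 and C2 from the diene `[CH2:6]=[CH:7]/[CH:9]=[CH:2]/SCC`, and C1 and C3 from its partner `N#C/[CH:1]=[CH:3]/C#N`. The ethylthio group stands on C2, and C1 and C3 each carry a cyano group. Written with labels, the step is `CCS/[CH:2]=[CH:9]/[CH:7]=[CH2:6].N#C/[CH:1]=[CH:3]/C#N>>CCS[C@@H:2]1[CH:9]=[CH:7][CH2:6][C@H:1](C#N)[C@H:3]1C#N`.

Read the drawn structures one bond after another. C6-C1 forms, and C2-C3 forms, so the chain of the diene is tied to the alkene at both ends and a cyclohexene results. Inside the diene, C6-C7 drops to a single bond and C9-C2 drops to a single bond, while C7-C9 rises to a double bond. In the other molecule, C1-C3 drops to a single bond. Two new bonds, then, and four bonds that change their order.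

The saddle point and the minima on both sides were optimised at B3LYP-D3(BJ)/def2-SVP in the gas phase. Every other level named below is a single point on those structures. That leaves several things open. How high is the climb from the two free molecules to the saddle point at the level of the geometries? What does each of the other levels give for the same climb? And how large is each shift against the geometry's own level?

One convention comes ahead of any energy: unless something else is named, an energy here is an electronic energy at B3LYP-D3(BJ)/def2-SVP in the gas phase, and a barrier is counted from the separated molecules.

Now the barriers: keeping the structures of the saddle point and of the minima on both sides as B3LYP-D3(BJ)/def2-SVP gave them, the barrier in electronic energy above the separated molecules in the gas phase is 6.5 kcal/mol at B3LYP-D3(BJ)/def2-SVP, 17.7 kcal/mol at B3LYP/6-31G(d), 6.1 kcal/mol at B3LYP-D3(BJ)/6-31G(d), 9.9 kcal/mol at B3LYP-D3(BJ)/def2-TZVP and 9.8 kcal/mol at M06-2X/6-31G(d).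

The reaction energies belong in a paragraph of their own. At the level of the geometries the calculation finds a reaction energy in electronic energy between the separate, relaxed molecules of the two sides at B3LYP-D3(BJ)/def2-SVP in the gas phase that comes to -41.0 kcal/mol. The single point that comes next in the list yields a reaction energy in electronic energy between the separate, relaxed molecules of the two sides at B3LYP/6-31G(d)//B3LYP-D3(BJ)/def2-SVP in the gas phase that comes to -30.5 kcal/mol. Next stands a reaction energy in electronic energy between the separate, relaxed molecules of the two sides at B3LYP-D3(BJ)/6-31G(d)//B3LYP-D3(BJ)/def2-SVP in the gas phase that comes to -41.2 kcal/mol. Then comes a reaction energy in electronic energy between the separate, relaxed molecules of the two sides at B3LYP-D3(BJ)/def2-TZVP//B3LYP-D3(BJ)/def2-SVP in the gas phase that comes to -33.9 kcal/mol. The remaining single point has a reaction energy in electronic energy between the separate, relaxed molecules of the two sides at M06-2X/6-31G(d)//B3LYP-D3(BJ)/def2-SVP in the gas phase that comes to -47.9 kcal/mol.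

Now the shifts of the barrier, with the levels taken in the same order. Set against B3LYP-D3(BJ)/def2-SVP, B3LYP/6-31G(d)//B3LYP-D3(BJ)/def2-SVP raises the barrier, counted from the separated molecules, by 11.3 kcal/mol, both in electronic energy in the gas phase. Set against B3LYP-D3(BJ)/def2-SVP, B3LYP-D3(BJ)/6-31G(d)//B3LYP-D3(BJ)/def2-SVP moves the barrier, counted from the separated molecules, by 0.3 kcal/mol, which counts as about the same, both in electronic energy in the gas phase. Set against B3LYP-D3(BJ)/def2-SVP, B3LYP-D3(BJ)/def2-TZVP//B3LYP-D3(BJ)/def2-SVP raises the barrier, counted from the separated molecules, by 3.4 kcal/mol, both in electronic energy in the gas phase. Set against B3LYP-D3(BJ)/def2-SVP, M06-2X/6-31G(d)//B3LYP-D3(BJ)/def2-SVP raises the barrier, counted from the separated molecules, by 3.3 kcal/mol, both in electronic energy in the gas phase. Outside that comparison, ωB97M-V/def2-TZVP, which benchmarks usually find more accurate, gives this step a barrier of 13.2 kcal/mol and a reaction energy of -45.1 kcal/mol on the same geometries.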